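I begin with the drawing. The step as drawn is `C/[CH:2]=[C:1](/C)N.C[CH2:5][C:4](=O)O>>C[CH:2]([C:4](=O)O)[C:1](C)(N)[CH2:5]C`. C1 carries an amino group and a methyl group. C2 is joined to C1 by the double bond, and it carries a methyl group and one hydrogen. C4 is the carboxyl carbon, with its two oxygens. C5 is the methylene carbon of the acid's ethyl group, and it is bonded to C4. Those are the groups on the four atoms I care about.

Now I read the changes. Two bonds form and one breaks. C5-C1 forms, at the end of the double bond that bears the amino group. C4-C2 forms, at the other end of that double bond. C5-C4 breaks. C1-C2 drops to a single bond. So the carboxyl group moves onto C2 as a unit, and the ethyl group moves onto C1. In the drawn product C1 carries the amino group, the methyl group, the ethyl group and C2. C2 keeps its methyl group and its hydrogen. At the transition state the reacting atoms C1, C2, C4 and C5 form a ring of four atoms.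

What should happen? I set down what the forecaster reasoned from these structures. The forecaster reasoned that the amino group would make C2 electron rich. The forecaster expected C4 to be electrophilic because of its two oxygens. C2 should attack C4 before anything else happens. It reasoned that this new bond would leave C1 cationic. Only after that should C5-C4 loosen. C5 should then slide across to C1. The forecaster pictured two stages through one saddle: addition, then alkyl transfer with cleavage. It reasoned that the transition state would come late since C5 would have to bridge C4 and C1 at once. The forecaster argued that the barrier would be set by breaking a strong unpolarized carbon-carbon bond in a neutral four-centred process.

Now I walk the path, and I need my conventions. What follows is electronic energy at B3LYP-D3(BJ)/def2-SVP in the gas phase wherever nothing else is named, with each barrier counted from the complex of the two partners. Also, the bond orders are of Wiberg's kind, in the IAO basis and the charges are IAO charges. Three bonds are worth watching: the two that form and the one that breaks. I keep their lengths and bond orders in view at each stop.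

I pick a stop on the climb. In the calculation, at 24% of the stretch of the path in which the bonds change the electronic energy at B3LYP-D3(BJ)/def2-SVP in the gas phase is 39.0 kcal/mol above the complex of the two partners, with C5-C1 at 2.72 Å (bond order 0.01), C4-C2 at 1.87 Å (0.46), C5-C4 at 1.56 Å (0.93).

Next I want the top of the climb. I commit to reading its height at once. The calculation finds a barrier of 64.1 kcal/mol in electronic energy above the complex of the two partners at B3LYP-D3(BJ)/def2-SVP in the gas phase. Beside it stands a barrier of 65.4 kcal/mol in electronic energy above the complex of the two partners at ωB97M-V/def2-TZVP//B3LYP-D3(BJ)/def2-SVP in the gas phase. For the height, the blind forecast of 55.0 kcal/mol for the barrier in electronic energy above the complex of the two partners at B3LYP-D3(BJ)/def2-SVP in the gas phase came out 9.1 kcal/mol too low.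

Where does the transition state lie? The transition state comes at 55% of the stretch of the path in which the bonds change. The blind forecast that the transition state would be late does not hold: judged by how far the bond changes have come, the transition state is central.

Do the bonds change together or one after the other? I take them one by one. For the forming bond at C2, C4-C2 reaches half of its change at 25% of the stretch of the path in which the bonds change. For the breaking bond, C5-C4 reaches half of its change at 57% of that stretch. For the forming bond at C1, C5-C1 reaches half of its change at 71% of that stretch. Of the two new bonds, along the path C5-C1 lags behind C4-C2. On the sequence, the blind forecast that C4-C2 would change before C5-C4 along the path holds: along the path C5-C4 lags behind C4-C2. That leaves the shape of the whole path, and I settle it now. The forecast that the path would run in two stages does not hold: the path runs in one stage.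

I go on beyond the saddle point and stop once more. I read the same three bonds again. Along the computed path, at 76% of the stretch of the path in which the bonds change the electronic energy at B3LYP-D3(BJ)/def2-SVP in the gas phase is 48.9 kcal/mol above the complex of the two partners, with C5-C1 at 2.26 Å (bond order 0.57), C4-C2 at 1.52 Å (0.93), C5-C4 at 2.28 Å (0.14). The point at 76% of that stretch is not the path's end: its energy stands 57.3 kcal/mol above the minimum at the product end of the path. I finish with a reaction energy of -8.4 kcal/mol in electronic energy between the minima at the two ends of the path at B3LYP-D3(BJ)/def2-SVP in the gas phase.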